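Reading `CC(C)/[CH:5]=[S+:4]/[O-:7].Clc1cccc([CH:6]=[CH2:1])c1>>CC(C)[C@H:5]1[S:4][O:7][CH2:1][C@H:6]1c1cccc(Cl)c1` from the left: C5 carries an isopropyl group and one hydrogen, C6 carries a meta-chlorophenyl ring and one hydrogen, and C1 is a methylene end with two hydrogens. As drawn, from left to right, this step is a 1,3-dipolar cycloaddition of a sulfine (a thiocarbonyl oxide) to an alkene.

The sulfine `CC(C)/[CH:5]=[S+:4]/[O-:7]` is a chain of three heavy atoms: C5, S4 and O7. C5 is double-bonded to S4, the formal positive charge is on S4, the formal negative charge is on O7, and S4 has no further substituent. The double bond is drawn with a defined geometry. The alkene `[CH2:1]=[CH:6]c1cccc(Cl)c1` is meta-chlorostyrene: C6 and C1 are the two carbons of its vinyl group, and C6 is the one attached to the benzene ring. The chlorine sits meta to that attachment point and takes part in none of the bond changes.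

Two bonds form. C5-C6 forms between the sulfine carbon and the aryl-bearing alkene carbon, and O7-C1 forms between the sulfine oxygen and the methylene end. C5-S4 drops to a single bond, and C6-C1 drops to a single bond. S4 and O7 are joined by a single line on each side of the arrow. At the saddle point the reacting atoms form a ring of five atoms, and the transition state is endo.

The product `CC(C)[C@H:5]1[S:4][O:7][CH2:1][C@H:6]1c1cccc(Cl)c1` is a neutral, saturated five-membered ring with no formal charges. S4 now bears just C5 and O7, C1 is a methylene group on oxygen, and C5 and C6 are drawn as defined stereocentres that keep the isopropyl group and the aryl ring.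

Counted from the separated molecules: electronic energies, gas phase, geometries from B3LYP-D3(BJ)/def2-SVP throughout. This step's barrier is 16.3 kcal/mol at M06-2X/def2-TZVP and 16.6 kcal/mol at ωB97M-V/def2-TZVP: it moves by +0.3 kcal/mol. The 423 steps of its class computed alike show +0.3 kcal/mol in the median for that change, eight of ten between -0.3 kcal/mol and +0.8 kcal/mol: this step lies inside that span. Between M06-2X/def2-TZVP and ωB97M-V/def2-TZVP the class's median move is small, +0.3 kcal/mol: on a next step of this class computed alike it is the allowance that counts: 0.6 kcal/mol around the barrier at M06-2X/def2-TZVP with the median added, as in eight of ten or more of these steps. Tried on this step: 16.6 kcal/mol expected, 16.6 kcal/mol found at ωB97M-V/def2-TZVP: off by 0.0 kcal/mol, inside the allowance.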